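`CC(C)(C)[C:1]#[N+:3][CH2-:6].C[C:4]#[C:8]Br`

A tert-butyl group sits on C1 of `CC(C)(C)[C:1]#[N+:3][CH2-:6]`, next to N3, which carries the formal positive charge; at the other end of the chain, C6 is a methylene carbon with the formal negative charge. In `C[C:4]#[C:8]Br`, the two alkyne carbons carry a methyl group on C4 and a bromine atom on C8. The step as drawn is `CC(C)(C)[C:1]#[N+:3][CH2-:6].C[C:4]#[C:8]Br>>CC(C)(C)[C:1]1=[N:3][CH2:6][C:8](Br)=[C:4]1C`. As drawn, from left to right, this step is a 1,3-dipolar cycloaddition of a nitrile ylide to an alkyne. Two bonds form: C1-C4 joins the carbon with the tert-butyl group to the carbon with the methyl group, and C6-C8 joins the methylene end to the carbon with the bromine atom. The C4-C8 triple bond of the alkyne is a double bond in the product, and the carbon-nitrogen triple bond at N3 is a double bond there as well. The new ring has five members, C1, N3, C6, C8 and C4, in which N3 and C6 carry no formal charge and C6 is a ring methylene between N3 and C8. Geometries from B3LYP-D3(BJ)/def2-SVP; on them electronic energies in the gas phase, barriers from the complex of the two partners. The barrier of this step: 12.7 kcal/mol at B3LYP-D3(BJ)/def2-SVP; 12.9 kcal/mol at B3LYP-D3(BJ)/def2-TZVP; the move, +0.2 kcal/mol. The median move among 61 steps of its class computed alike is +0.4 kcal/mol; the middle eight tenths reach from -0.1 kcal/mol to +0.6 kcal/mol: this step lies inside that span. The class's median move is small, +0.4 kcal/mol, so it is the allowance that counts; the class's median added to the barrier at B3LYP-D3(BJ)/def2-SVP estimates the barrier at B3LYP-D3(BJ)/def2-TZVP for a next step computed alike, 0.5 kcal/mol being the allowance: of the steps counted, eight of ten or more bear that out. The bare distance between this step's two barriers is 0.2 kcal/mol; the class's median added gives a sum of 13.1 kcal/mol, 0.2 kcal/mol away: within the allowance. The 61 steps counted include this step.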